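Two methyl groups and a methylsulfonyl group sit on the reacting atoms of this step: `C/[CH:6]=[CH:4]/[CH:5]=[CH2:8].CS(=O)(=O)/[CH:3]=[CH:1]/C>>CS(=O)(=O)[C@H:3]1[CH2:8][CH:5]=[CH:4][C@@H:6](C)[C@@H:1]1C`. The step drawn here, read from left to right, is a Diels-Alder reaction.

What is each molecule on the left? One is `C/[CH:6]=[CH:4]/[CH:5]=[CH2:8]`, an open chain of five carbons with two double bonds, C6-C4 and C5-C8, joined through C4. C6 carries a methyl group and C8 is a methylene end. The other is `CS(=O)(=O)/[CH:3]=[CH:1]/C`, with a double bond C3-C1; C3 carries the methylsulfonyl group and C1 carries a methyl group.

Which bonds are new on the product side? Two bonds form between the molecules: C8-C3 forms and C6-C1 forms. No bond breaks outright.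

Which bonds are gone as drawn? C4-C6 drops to a single bond, C8-C5 drops to a single bond and C3-C1 drops to a single bond, while C5-C4 rises to a double bond.

What stands on the right? The one product is `CS(=O)(=O)[C@H:3]1[CH2:8][CH:5]=[CH:4][C@@H:6](C)[C@@H:1]1C`, a ring of six carbons, running C3, C8, C5, C4, C6, C1 and back to C3. C8 is now a ring methylene. The methyl groups stand on the neighbours C6 and C1, and the methylsulfonyl group on C3, next to C1. C3, C6 and C1 are stereocentres, each drawn with a defined configuration.

The energies are electronic, in the gas phase; the geometries come from B3LYP-D3(BJ)/def2-SVP and stay the same at both levels; each reaction energy is taken between the separate, relaxed molecules of the two sides. At B3LYP/def2-SVP this step's reaction energy is -32.6 kcal/mol; at B3LYP-D3(BJ)/def2-SVP it is -45.8 kcal/mol; the shift is -13.2 kcal/mol. Among the 4,069 steps counted for this class, shifts run from -11.3 kcal/mol to -7.7 kcal/mol in eight cases of ten, with a median of -9.3 kcal/mol; this step is among those counted and lies under that span. On a further step of the class, the estimate of the reaction energy at B3LYP-D3(BJ)/def2-SVP is the value at B3LYP/def2-SVP less 9.3 kcal/mol, usually to within 2.0 kcal/mol (how far the span above reaches from its median); such a margin covers the move from one level to the other and says nothing of the error left at the second. This step by the rule: -32.6 kcal/mol less 9.3 kcal/mol comes to -41.9 kcal/mol, against -45.8 kcal/mol at B3LYP-D3(BJ)/def2-SVP; 3.9 kcal/mol apart, outside the margin.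

How often such an estimate holds was counted on some computed cases of the class; for further cases it may hold less often.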